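One bond has to be made and one broken in `C1COC(/[CH:3]=[CH:6]/[CH2:1][O:8][C:9]#[N:5])O1>>C1COC([C@@H:3]([N:5]=[C:9]=[O:8])[CH:6]=[CH2:1])O1`: N5-C3 forms and O8-C1 breaks. As drawn, from left to right, this step is a [3,3]-sigmatropic rearrangement of an allylic cyanate or thiocyanate to an isocyanate or isothiocyanate. The reactant `[N:5]#[C:9][O:8][CH2:1]/[CH:6]=[CH:3]/C1OCCO1` contains a dioxolane, a five-membered ring of two oxygen atoms and three carbon atoms, and the ring carbon between the two oxygens carries the chain that reacts. That ring carbon is bonded to C3. C3 bears one hydrogen and is joined by a double bond, drawn trans, to C6, which also bears one hydrogen. C1 is a methylene carbon between C6 and O8. O8 links C1 to C9, and C9 is joined to N5 by a triple bond, so the chain ends in a cyanate group with N5 as its terminal atom. The two atoms that become bonded, N5 and C3, are separated in the reactant by C9, O8, C1 and C6. In the same step C6-C3 drops to a single bond, C1-C6 rises to a double bond, C9-O8 rises to a double bond, and the triple bond N5-C9 becomes a double bond. At the saddle point the reacting atoms C3, C6, C1, O8, C9 and N5 make up a ring of six atoms. No bond of the dioxolane ring changes. In the product `[CH2:1]=[CH:6][C@H:3]([N:5]=[C:9]=[O:8])C1OCCO1`, C3 bears an isocyanate group through N5 and a vinyl group that ends in C1 as a methylene end, beside its hydrogen and the dioxolane carbon, and it is drawn with a defined configuration. Counted from the reactant at its lowest located minimum: electronic energies, gas phase, geometries from B3LYP-D3(BJ)/def2-SVP throughout. This step's barrier is 21.4 kcal/mol at M06-2X/def2-TZVP and 19.0 kcal/mol at ωB97M-V/def2-TZVP: it moves by -2.4 kcal/mol. Over 165 steps of the class, computed alike, that change has a median of -2.2 kcal/mol; its middle eight tenths run from -2.8 kcal/mol to -1.1 kcal/mol: this step lies inside that span. A next step of this class computed alike: its barrier at M06-2X/def2-TZVP plus the class's median, give or take 1.1 kcal/mol, is what to expect at ωB97M-V/def2-TZVP: it held in eight of ten or more of these steps. For this step too the sum came within the allowance: 19.2 kcal/mol, 0.2 kcal/mol from its barrier at ωB97M-V/def2-TZVP.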